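`C[CH:8]=[O:1].C/[CH:6]=[C:3](/C)N`

Four atoms, O1, C3, C6 and C8, make up the ring of reacting atoms at the saddle point of `C[CH:8]=[O:1].C/[CH:6]=[C:3](/C)N>>C[C@@H:8]1[O:1][C@:3](C)(N)[C@@H:6]1C`. The aldehyde `C[CH:8]=[O:1]` brings C8 and O1, joined by a double bond as drawn, with a methyl group and a hydrogen on C8. The second molecule, `C/[CH:6]=[C:3](/C)N`, brings C6 and C3, also joined by a double bond; C3 carries a methyl group and the amino group, C6 a methyl group and a hydrogen. In the product `C[C@@H:8]1[O:1][C@:3](C)(N)[C@@H:6]1C` the carbon of the aldehyde is attached to C6 and its oxygen to C3. Two bonds form: C6-C8 is a new bond between carbon atoms, and C3-O1 is a new bond between carbon and oxygen. C3-C6 drops to a single bond, and C8-O1 drops to a single bond as well. The drawn product holds a ring of three carbon atoms and one oxygen atom, with the amino group and a methyl group on the carbon next to oxygen.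

The structures say which bonds change, and they are silent on the price. How high does the saddle point lie above the two separated molecules? By how much does the answer depend on the level at which the energy is evaluated? What does the dispersion term contribute? A convention comes ahead of any energy: unless something else is named, an energy here is an electronic energy at B3LYP-D3(BJ)/def2-SVP in the gas phase, and a barrier is counted from the separated molecules. The saddle point and the minima on both sides were optimised at that level, and every other level is a single point on those geometries.

For the geometry's own level the calculation finds a barrier in electronic energy above the separated molecules at B3LYP-D3(BJ)/def2-SVP in the gas phase that comes to 26.3 kcal/mol. With the dispersion term left out, the same step has a barrier in electronic energy above the separated molecules at B3LYP/def2-SVP//B3LYP-D3(BJ)/def2-SVP in the gas phase that comes to 32.9 kcal/mol. Concerning that term, at B3LYP-D3(BJ)/def2-SVP, in electronic energy, the D3(BJ) dispersion term lowers the barrier, counted from the separated molecules, by 6.6 kcal/mol. The next level in the series yields a barrier in electronic energy above the separated molecules at M06-2X/def2-TZVP//B3LYP-D3(BJ)/def2-SVP in the gas phase that comes to 27.2 kcal/mol. Set against the geometry's own level, in electronic energy in the gas phase, the change from B3LYP-D3(BJ)/def2-SVP to M06-2X/def2-TZVP//B3LYP-D3(BJ)/def2-SVP moves the barrier, counted from the separated molecules, by 0.9 kcal/mol, which counts as about the same. The remaining level assigns to the step a barrier in electronic energy above the separated molecules at ωB97M-V/def2-TZVP//B3LYP-D3(BJ)/def2-SVP in the gas phase that comes to 25.9 kcal/mol. For this pair of levels, in electronic energy in the gas phase, the change from B3LYP-D3(BJ)/def2-SVP to ωB97M-V/def2-TZVP//B3LYP-D3(BJ)/def2-SVP moves the barrier, counted from the separated molecules, by 0.4 kcal/mol, which counts as about the same.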